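`C[C@@H]1O[C@H](C)[O:1][CH2:5]1>>C[C@@H]1O[C@H](C)[O+:1]=[C-:5]1.[H][H]` shows the bonds that change. The reactant is a five-membered ring with two ring oxygens, two methyl-bearing carbons and one methylene carbon. The methylene carbon gives up both hydrogens, which leave joined as dihydrogen: C5-H5a breaks, C5-H5b breaks and H5a-H5b forms. The ring product is drawn with a formal negative charge on that carbon and a formal positive charge on the neighbouring oxygen. For the two product molecules, the product end of the path is one complex in which the product molecules lie side by side.

The Wiberg bond orders (IAO basis, at B3LYP-D3(BJ)/def2-SVP) of the bonds that change, each at the reactant end of the path, at the transition state and at the product end: H5a-H5b 0.00, 0.39, 0.98; C5-H5a 0.94, 0.47, 0.01; C5-H5b 0.94, 0.56, 0.02; C5-O1 0.96, 1.25, 1.54. Over the bonds that form or break (H5a-H5b, C5-H5a and C5-H5b), and not over those that only change their order, the synchronicity at the transition state comes to 0.92; at 1 all of them would have gone through the same share of their change in bond order. C5-H5a makes up 39% of the stretching of the three forming and breaking bonds in the transition state's imaginary mode (959i cm-1): the largest share.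

Atom by atom, the IAO charge, at B3LYP-D3(BJ)/def2-SVP, in e at the reactant end of the path, the transition state, the product end: O1 -0.41, -0.30, -0.23; C5 -0.05, -0.04, -0.02; H5a 0.12, -0.08, -0.03; H5b 0.12, 0.15, 0.02. H5a is one of the two hydrogens of the ring methylene group, bonded to C5 in the reactant and to H5b in the dihydrogen product; among the named atoms H5a has become more negative by 0.20 e on the way to the transition state, more than any other. O1 is the ring oxygen bonded to C5 on one side and to the methyl-bearing carbon between the two oxygens on the other, and it carries the formal positive charge in the drawn product; among the named atoms O1 has become more positive by 0.11 e on the way to the transition state, more than any other. Reactant end of the path, transition state, product end: in that order, the sum of the Wiberg orders of the changing bonds that end at one atom: H5a (H5a-H5b and C5-H5a): 0.94, 0.86, 0.99, the transition state's neither the lowest nor the highest of the three by as much as 0.10. For the departure of dihydrogen from the methylene carbon of the ring, the calculation gives an 87.6 kcal/mol barrier in electronic energy above the minimum at the reactant end of the path at ωB97M-V/def2-TZVP//B3LYP-D3(BJ)/def2-SVP in the gas phase.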